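Notes to self on `C/[N:2]=[CH:3]/[N:9]=[C:4](C)C` and `C/[N:2]=[C:3](\C)[N:9]=[C:4](C)C`. As drawn, N2 carries a methyl group, C4 carries two methyl groups, and N9 links C3 to C4. N2 closes onto C4, so C4-N2 is the new bond and the product has a four-membered ring of N2, C3, N9 and C4. In the same step C4-N9 drops to a single bond, C3-N2 drops to a single bond, and C3-N9 rises to a double bond.

The one change sits on C3: hydrogen in one member, methyl in the other. C3 forms no new bond and breaks none, but it is bonded to both ring nitrogens, N2 and N9.

The forecaster pictured the methyl group on C3 pressed against the methyl groups on C4 and the methyl group on N2 at the transition state. It reasoned that a methyl group on C3 would stabilize the conjugated reactant and that this stabilization would be partly lost as the chain twisted. The forecaster concluded that the hydrogen member would have the lower barrier; it guessed a definite gap between the two.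

What follows is electronic energy at ωB97M-V/def2-TZVP on geometries from B3LYP-D3(BJ)/def2-SVP in the gas phase wherever nothing else is named, with each barrier counted from the minimum at the reactant end of the path. On the direction of the effect, the blind forecast that the hydrogen member would have the lower barrier does not hold: the barrier in electronic energy above the minimum at the reactant end of the path at ωB97M-V/def2-TZVP//B3LYP-D3(BJ)/def2-SVP in the gas phase for the hydrogen member, 34.5 kcal/mol, is higher than that for the methyl member, 31.3 kcal/mol. The blind forecast of 2.0 kcal/mol for the gap by which the hydrogen member would lie below the other, both barriers taken in electronic energy above the minimum at the reactant end of the path at ωB97M-V/def2-TZVP//B3LYP-D3(BJ)/def2-SVP in the gas phase, came out 5.2 kcal/mol too large. In the calculation, the barrier in electronic energy above the minimum at the reactant end of the path at ωB97M-V/def2-TZVP//B3LYP-D3(BJ)/def2-SVP in the gas phase of the methyl member lies 3.2 kcal/mol below that of the hydrogen member.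

Now the transition states. The bond to ask about is C4-N2, the one new bond in both members. Bond orders are Wiberg bond orders in the IAO basis, at B3LYP-D3(BJ)/def2-SVP. For that bond, the two members are about the same in the C4-N2 distance and the share of its change in bond order that C4-N2 has made, all at the transition state. Along the path, the transition state is central in both members.

Next, where the step ends, at the four-membered ring: The reaction energy in electronic energy between the minima at the two ends of the path at ωB97M-V/def2-TZVP//B3LYP-D3(BJ)/def2-SVP in the gas phase for the methyl member, 4.7 kcal/mol, is lower than that for the hydrogen member, 10.4 kcal/mol.

One last check on the barriers, for the reader to set beside the ones above: the calculation also gives a 34.7 kcal/mol barrier in electronic energy above the minimum at the reactant end of the path at B3LYP-D3(BJ)/def2-SVP in the gas phase for the hydrogen member. Next to it stands a 31.6 kcal/mol barrier in electronic energy above the minimum at the reactant end of the path at B3LYP-D3(BJ)/def2-SVP in the gas phase for the methyl member.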